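Start with the groups on the reacting atoms. In `CCO[C:9]1=[CH:4]CCC1` the ethoxy group sits on C9, and C9 is double-bonded to C4, which bears one hydrogen. A ring methylene group stands next to each of these two carbons, and both belong to a five-membered ring. In `[CH:1]#[N+:8][NH-:6]` the end carbon C1 bears one hydrogen, the central N8 carries the formal positive charge, and the end nitrogen N6 bears one hydrogen and the formal negative charge.

Which end of the three-atom molecule goes to which carbon of the double bond? Two pairings are open. One, `[CH:1]#[N+:8][NH-:6].CCO[C:9]1=[CH:4]CCC1>>CCO[C@@:9]12CCC[C@@H:4]1[CH:1]=[N:8][NH:6]2`, forms C1-C4 and N6-C9 and ends in `CCO[C@@]12CCC[C@@H]1C=NN2`; its name is the ethoxy-bearing carbon at nitrogen path. The other, `[CH:1]#[N+:8][NH-:6].CCO[C:9]1=[CH:4]CCC1>>CCO[C@@:9]12CCC[C@@H:4]1[NH:6][N:8]=[CH:1]2`, forms C1-C9 and N6-C4 and ends in `CCO[C@:9]12[CH:1]=[N:8][NH:6][C@H:4]1CCC2`; its name is the ethoxy-bearing carbon at carbon path. On both routes C4-C9 drops to a single bond, C1-N8 drops from a triple to a double bond, and a new ring of five atoms closes.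

What should the structures alone lead one to think? The forecaster reasoned that C1 would be the electron-poor end and N6 the nucleophilic end. It expected that the ethoxy oxygen would make C4 the nucleophilic carbon and would stabilise positive charge at C9. The forecaster argued that the largest frontier-orbital coefficients should pair up, C1 with C4, which would leave N6 to bond to C9. The forecaster judged that the opposite pairing would be electronically mismatched, and it reasoned that this mismatch would open a clear gap between the two barriers. The forecaster thought that the ethoxy-bearing carbon at nitrogen path would have the lower barrier.

Now the energies. Unless something else is named, barriers are counted from the separated molecules and given in electronic energy, in the gas phase, at ωB97M-V/def2-TZVP//B3LYP-D3(BJ)/def2-SVP. The blind forecast that the ethoxy-bearing carbon at nitrogen path would have the lower barrier holds: the barrier in electronic energy above the separated molecules at ωB97M-V/def2-TZVP//B3LYP-D3(BJ)/def2-SVP in the gas phase on the ethoxy-bearing carbon at carbon path, 12.4 kcal/mol, is higher than that on the ethoxy-bearing carbon at nitrogen path, 9.3 kcal/mol. On the size of the gap, the blind forecast of 4.0 kcal/mol for the gap by which the ethoxy-bearing carbon at nitrogen path would lie below the other, both barriers taken in electronic energy above the separated molecules at ωB97M-V/def2-TZVP//B3LYP-D3(BJ)/def2-SVP in the gas phase, came out 0.9 kcal/mol too large, which counts as a hit.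

What do the two saddle points look like? At each one the reacting atoms form a ring of five atoms. One optimised structure has 2.18 Å for C1-C4 and 2.75 Å for N6-C9 at the transition state of the ethoxy-bearing carbon at nitrogen path. The other has 2.24 Å for C1-C9 and 2.43 Å for N6-C4 at the transition state of the ethoxy-bearing carbon at carbon path.

Where does that leave the two routes? The ethoxy-bearing carbon at nitrogen path is favoured over the ethoxy-bearing carbon at carbon path, of the paths computed. In numbers, the barrier in electronic energy above the separated molecules at ωB97M-V/def2-TZVP//B3LYP-D3(BJ)/def2-SVP in the gas phase of the ethoxy-bearing carbon at carbon path lies 3.1 kcal/mol above that of the ethoxy-bearing carbon at nitrogen path.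

How far have the forming bonds come? By bond order is meant the Wiberg bond order in the IAO basis, at B3LYP-D3(BJ)/def2-SVP. The mean share of their change in bond order that the two forming bonds have made at the transition state of the ethoxy-bearing carbon at nitrogen path, 21%, and that at the transition state of the ethoxy-bearing carbon at carbon path, 26%, are about the same, and the transition state is early in both paths.

How evenly do the two forming bonds share the change? The synchronicity at the transition state of the ethoxy-bearing carbon at carbon path, 0.90, is larger than that at the transition state of the ethoxy-bearing carbon at nitrogen path, 0.55. C1-C4 is further along than N6-C9 at the transition state of the ethoxy-bearing carbon at nitrogen path.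

Now the products. The reaction energy in electronic energy between the separate, relaxed molecules of the two sides at ωB97M-V/def2-TZVP//B3LYP-D3(BJ)/def2-SVP in the gas phase on the ethoxy-bearing carbon at nitrogen path, -68.3 kcal/mol, is lower than that on the ethoxy-bearing carbon at carbon path, -64.9 kcal/mol.

Last comes the question of the level. The barrier in electronic energy above the separated molecules at B3LYP-D3(BJ)/def2-SVP in the gas phase on the ethoxy-bearing carbon at carbon path, 8.9 kcal/mol, is higher than that on the ethoxy-bearing carbon at nitrogen path, 4.5 kcal/mol.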